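Bonds to make and break in `C=[C:8]([N:5](CN)[NH2:3])[CH2:4]O>>[H]/[N:3]=[N+:5](\CN)[C-:8]=C.O[CH3:4]`: C4-H3 forms, C4-C8 and N3-H3 break. The steps classed with this one are steps that start from one molecule, taken from a public data set and computed anew; they share one pattern of bonds with it: a carbon-hydrogen bond forms, a carbon-carbon bond breaks, a hydrogen-nitrogen bond breaks and a nitrogen-nitrogen single bond becomes a double bond. The class takes in which changing bonds share an atom and leaves out all else in a structure; in size the members go up to 10 non-hydrogen atoms. The reactant is a neutral, open-chain hydrazine. N5 carries three groups: the amino nitrogen N3, an aminomethyl group and the alkene carbon C8. N3 has two hydrogens, and H3 is one of them. C8 is doubly bonded to a terminal methylene and singly bonded to C4, the carbon of a hydroxymethyl group, which has two hydrogens and the hydroxyl oxygen. Along the bonds, N3, N5, C8 and C4 make a chain of four heavy atoms, and H3 has to get from one end of that chain to the other. Two molecules come out. One is methanol, with H3 as the new third hydrogen on C4. The other is new in three places: N5-N3 rises to a double bond, leaving N3 with a single hydrogen; N5 bears a formal positive charge; and C8, now parted from C4, bears a formal negative charge. Those two formal charges cancel in that neutral molecule. Both barriers are electronic energies in the gas phase, counted from the minimum at the reactant end of the path, on geometries from B3LYP-D3(BJ)/def2-SVP. At M06-2X/def2-TZVP this step's barrier is 90.9 kcal/mol, at ωB97M-V/def2-TZVP 91.0 kcal/mol: a move by +0.1 kcal/mol. Over 57 steps of the class, computed alike, that change has a median of 0.0 kcal/mol; its middle eight tenths run from -0.5 kcal/mol to +0.4 kcal/mol: this step lies inside that span. In the median the class hardly moves, by 0.0 kcal/mol: what matters is the allowance; for a next step of this class computed alike, add the class's median to its barrier at M06-2X/def2-TZVP and allow 0.5 kcal/mol either way for the barrier at ωB97M-V/def2-TZVP: it held in eight of ten or more of these steps. With nothing added this step's barriers at M06-2X/def2-TZVP and at ωB97M-V/def2-TZVP lie 0.1 kcal/mol apart; once the median is added the distance is 0.1 kcal/mol (the sum: 90.9 kcal/mol): within the allowance. This step is one of the 57 steps counted.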